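`Fc1ccc([C:9]2=[C:1](F)[C:7](=[O:6])[C:4](=[O:8])[O:5]2)cc1>>[O+:8]#[C-:4].Fc1ccc([C:9](=[O:5])[C:1](F)=[C:7]=[O:6])cc1`

`F[C:1]1=[C:9](Br)[O:5][C:4](=[O:8])[C:7]1=[O:6]>>[O+:8]#[C-:4].F[C:1]([C:9](Br)=[O:5])=[C:7]=[O:6]`

One class holds both reactions shown: taken from left to right as drawn, either one is a loss of carbon monoxide from a furan-2,3-dione to an alpha-oxoketene.

The single change between the two structures is the group on C9: the 4-fluorophenyl member has a 4-fluorophenyl ring there, the bromo member a bromine atom. In each member, the left-hand side is one molecule with a five-membered ring. That ring runs from O5 through C4, C7, C1 and C9 back to O5. Within it, C4 is a carbonyl carbon bearing O8, C7 is a carbonyl carbon bearing O6, C1 bears a fluorine atom, and a double bond joins C1 and C9. The right-hand side is two molecules: carbon monoxide, made up of C4 and O8, and an open-chain ketene, in which C1 is bonded to C9 and to C7, and C7 to O6. The bonds O5-C4 and C4-C7 break, which opens the ring and releases C4 with O8. No pair of atoms is bonded on the right-hand side that is unbonded on the left-hand side; the new bonds are multiple ones between atoms already joined. O5-C9 rises to a double bond, C7-C1 rises to a double bond, and C1-C9 drops to a single bond. C4-O8 is drawn double on the left-hand side and triple on the right-hand side, with a formal negative charge on C4 and a formal positive charge on O8. On each side the group stands on C9, an atom whose bonds to O5 and C1 change. C9 is an end of neither broken bond, and it stands next to O5, an end of O5-C4.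

Structures are not part of the comparison: reactants and products are the gas-phase ones in both media; lower means further towards the negative; at 1.0 kcal/mol or less apart, two reaction energies are too close to call; one definition serves both members: right-hand side less left-hand side, taken between the separate, relaxed molecules of the two sides; the reaction energies compared are electronic ones, from the single level B3LYP-D3(BJ)/def2-SVP. The 4-fluorophenyl member has a reaction energy of 31.2 kcal/mol in the gas phase, the bromo member one of 16.1 kcal/mol, so that the bromo member lies 15.1 kcal/mol lower. For the reaction energy in a conductor-like polarizable continuum model of toluene the calculation returns 32.5 kcal/mol for the 4-fluorophenyl member and 16.8 kcal/mol for the bromo member; the difference comes to 15.7 kcal/mol, and the lower value belongs to the bromo member. The bromo member's reaction energy less the 4-fluorophenyl member's equals the energy of an exchange on paper, in which the bromo member's reaction runs forwards and the 4-fluorophenyl member's backwards. The step from the gas phase to the conductor-like model of toluene changes the reaction energy of the 4-fluorophenyl member by +1.3 kcal/mol and that of the bromo member by +0.7 kcal/mol; the difference between the two changes by 0.6 kcal/mol, from -15.1 kcal/mol to -15.7 kcal/mol. For this class the count runs over 387 pairs, which draw on 281 reactions: a reaction energy shifts by 1.0 kcal/mol in the median, a difference by 0.2 kcal/mol (sizes only); eight in ten differences change by 0.5 kcal/mol at most; 227 pairs can be ranked in the gas phase, and in the conductor-like model of toluene the ranking is unchanged in 221, reversed in none and lost, as too close, in 6; this pair is one of the pairs counted for the class. If a pair is a new one of this class, carry the difference in the gas phase over unchanged; eight times out of ten the difference in the conductor-like model of toluene lies within 0.5 kcal/mol of that; in 221 of the 227 ranked pairs the lower member stays the same; one reaction energy alone shifts by 1.0 kcal/mol in the median, at least double the 0.2 kcal/mol of a difference; agreement between the two settings is counted; the accuracy of the continuum model is a separate matter. The rule, applied to this pair, misses by 0.6 kcal/mol, outside the 0.5 kcal/mol allowed; the bromo member stays the lower member, in the gas phase and in the conductor-like model of toluene.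

How often such an estimate holds was counted on some computed cases of the class; for further cases it may hold less often.

The gas-phase reaction energies are better taken from ωB97M-V/def2-TZVP, which on the same geometries gives +23.2 kcal/mol for the 4-fluorophenyl member and +10.7 kcal/mol for the bromo member.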